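`COB(OC)[C:9]1=[CH:3][C@@H:11]2[C:8](C)=[CH:2][C@H:6]1[C:5](=O)[O:1]2`

Two bonds have to break, C6-C5 and C11-O1, and the drawing shows no bond forming between atoms that were apart. The reaction as drawn is `COB(OC)[C:9]1=[CH:3][C@@H:11]2[C:8](C)=[CH:2][C@H:6]1[C:5](=O)[O:1]2>>COB(OC)[c:9]1[cH:6][cH:2][c:8](C)[cH:11][cH:3]1.O=[C:5]=[O:1]`. As drawn, from left to right, this step is a retro-Diels-Alder loss of carbon dioxide from the bicyclic adduct of a 2-pyrone and an alkyne.

In the reactant, C6 and C11 are bridgeheads, joined by three bridges of two atoms each: C9 and C3, C2 and C8, C5 and O1. C9-C3 and C2-C8 are drawn as double bonds. C9 carries the boron atom with its two methoxy groups, C8 carries a methyl group, and C5 carries a carbonyl oxygen besides O1. C2, C3, C6 and C11 each carry one hydrogen. The bridge of C5 and O1 closes a six-membered ring with C6, C9, C3 and C11. In the product the six carbons C6, C9, C3, C11, C8 and C2 stand in one benzene ring, with the boron group and the methyl group on opposite ring positions. C5 departs with O1 and the carbonyl oxygen as carbon dioxide, and O1-C5 rises to a double bond.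

The path can now be followed from the reactant end. Energies are given in electronic energy at B3LYP-D3(BJ)/def2-SVP in the gas phase, unless something else is named, and a barrier is counted from the minimum at the reactant end of the path. Also, by bond order is meant the Wiberg bond order in the IAO basis. The atoms to look at are C6 and C11, each bonded into the bridge of C5 and O1. 3% into the stretch of the path in which the bonds change, the electronic energy at B3LYP-D3(BJ)/def2-SVP in the gas phase stands at 5.4 kcal/mol above the minimum at the reactant end of the path; C6-C5 is 1.56 Å long (bond order 0.88), C11-O1 is 1.59 Å long (0.81).

Where does the transition state lie? The transition state comes at 36% of the stretch of the path in which the bonds change. How high is it? The climb comes out as a barrier of 16.3 kcal/mol in electronic energy above the minimum at the reactant end of the path at B3LYP-D3(BJ)/def2-SVP in the gas phase. A second level of theory gives a barrier of 21.3 kcal/mol in electronic energy above the minimum at the reactant end of the path at ωB97M-V/def2-TZVP//B3LYP-D3(BJ)/def2-SVP in the gas phase. The path runs in one stage.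

C6-C5 and C11-O1 stand at the two ends of the bridge of C5 and O1. Each has to break for carbon dioxide to leave. Do they change together or one after the other? Along the path C11-O1 changes before C6-C5. In the calculation, C11-O1 is half changed at 35% of the stretch of the path in which the bonds change, and C6-C5 is half changed at 52% of that stretch.

Which of the two has come further at the transition state? At the transition state, C6-C5 is less advanced than C11-O1. The view returns to C6 and C11. 36% into the stretch of the path in which the bonds change, the electronic energy at B3LYP-D3(BJ)/def2-SVP in the gas phase stands at 16.3 kcal/mol above the minimum at the reactant end of the path; C6-C5 is 1.73 Å long (bond order 0.66), C11-O1 is 1.95 Å long (0.44). The point at 36% of that stretch is not the path's end: its energy stands 65.4 kcal/mol above the minimum at the product end of the path. The step has a -49.1 kcal/mol reaction energy in electronic energy between the minima at the two ends of the path at B3LYP-D3(BJ)/def2-SVP in the gas phase.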